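`COC(=O)[C:3]#[N+:5][N-:8]C.C[C:4]#[C:9]Br`

Five atoms make up the ring in which everything happens: C3, N5 and N8 from `C[N-:8][N+:5]#[C:3]C(=O)OC`, and C4 and C9 from the bromoalkyne `C[C:4]#[C:9]Br`. C3 carries the ester group, N8 carries a methyl group, C4 a methyl group and C9 the bromine. The C3-C4 bond forms and the N8-C9 bond forms, and the result is the ring of `COC(=O)c1nn(C)c(Br)c1C`.

How high is the climb to that saddle point? And does the answer depend on what kind of energy is quoted, and on where the count starts?

A convention comes before any figure: unless something else is named, an energy here is an electronic energy at ωB97M-V/def2-TZVP on geometries from B3LYP-D3(BJ)/def2-SVP in the gas phase, and a barrier is counted from the separated molecules. On those terms the calculation gives a barrier in electronic energy above the separated molecules at ωB97M-V/def2-TZVP//B3LYP-D3(BJ)/def2-SVP in the gas phase that comes to 9.9 kcal/mol.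

That is the bare electronic figure, and the same saddle point can be quoted in other kinds of energy. With vibrations at rest included, the result is a barrier in electronic energy with zero-point energy above the separated molecules at ωB97M-V/def2-TZVP//B3LYP-D3(BJ)/def2-SVP in the gas phase that comes to 10.7 kcal/mol. The enthalpy of activation is the heat content of the transition state minus that of the starting materials, thermal energy included. For this cycloaddition it appears as a barrier in enthalpy above the separated molecules at ωB97M-V/def2-TZVP//B3LYP-D3(BJ)/def2-SVP in the gas phase that comes to 10.3 kcal/mol.

What happens on the way to free energy? On the harmonic treatment the computed value is a barrier in free energy (harmonic, 1 atm) above the separated molecules at ωB97M-V/def2-TZVP//B3LYP-D3(BJ)/def2-SVP in the gas phase that comes to 22.7 kcal/mol. Handling the soft vibrations differently leads to a barrier in free energy (low modes after Grimme, 1 atm) above the separated molecules at ωB97M-V/def2-TZVP//B3LYP-D3(BJ)/def2-SVP in the gas phase that comes to 23.2 kcal/mol. Changing the standard state as well leaves a barrier in free energy (low modes after Grimme, 1 M) above the separated molecules at ωB97M-V/def2-TZVP//B3LYP-D3(BJ)/def2-SVP in the gas phase that comes to 21.3 kcal/mol.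

Now the starting point of the count. From where else can the climb be reckoned, once the two molecules have met and hold on to each other? For that second starting point the optimised structures yield a barrier in electronic energy above the complex of the two partners at ωB97M-V/def2-TZVP//B3LYP-D3(BJ)/def2-SVP in the gas phase that comes to 13.3 kcal/mol. In free energy the same zero comes with a barrier in free energy (low modes after Grimme, 1 atm) above the complex of the two partners at ωB97M-V/def2-TZVP//B3LYP-D3(BJ)/def2-SVP in the gas phase that comes to 15.4 kcal/mol. How far apart do the two zeros lie on the level used for the geometries? There, counted from the complex of the two partners the barrier in electronic energy at B3LYP-D3(BJ)/def2-SVP in the gas phase is 5.8 kcal/mol higher than counted from the separated molecules. One caution: in a basis of this size each partner borrows the other's basis functions once the two are close, which lowers the complex and the transition state by a few kcal/mol against the separated molecules (basis-set superposition).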